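You asked how the two ring systems of this amide get past each other, and the answer begins with the groups on either side of the bond that joins them. Here is the molecule: `CC1(C)C[C@@H]2C[C@@](C)(CN2C(=O)c2c[cH:3][c:2](-[c:5]3[c:6]4[cH:7]cccc4o[cH:9]3)[c:4]([O:8]C)c2)C1`. Next to the axis, C4 bears a methoxy group, C3 bears a hydrogen, C6 belongs to a fused ring and C9 bears a hydrogen.

Now take the rest of the drawing in turn. C2 belongs to a benzene ring, and C5 belongs to the furan ring of a benzofuran, with the ring oxygen bonded to C9 and the benzene half fused on at C6. What happens here is the passage of two joined aromatic rings through a common plane. Hold the first benzene ring still in your mind and let the benzofuran swing about C2-C5. Opposite C2 on that benzene ring, a carbonyl joins the ring to the nitrogen of a bridged bicyclic amine carrying methyl groups. OrbMol v2 (a neural network potential) provided the geometries and energies.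

Some labels will help as you read on: O8 is the methoxy oxygen, H9 sits on C9, H3 sits on C3, and H7 sits on the benzene carbon bonded to C6.

The drawing leaves several things open, and it pays to ask them before reading further. Which atoms meet when the rings share one plane? Through what range does the twist run? Which contacts tighten at the crossing, and how near do the atoms come? Does the axis stretch, and does the angle at C5 open? What does the passage cost, and where does it end?

Take the partners first. In the flat form C4 lines up with C9, and C3 with C6. A second flat form, C4 beside C6, was left out.

Next comes the shape at the three points. The twist about C2-C5 runs from about 35° through 0° in the transition structure to about 35°, and at the saddle point the torsion angle C4-C2-C5-C6 comes to 179°. On the edge where C4 faces C9, the closest contact at the saddle point is O8···H9 at 2.17 Å. At the saddle point, where C3 meets C6, H3···H7 is down to 1.82 Å. The angle C2-C5-C9 is 128° before the turn, 127° in the transition state and 128° after the turn, and C2-C5 stays at 1.47 Å throughout.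

Last come the energies. Counting starts at the first minimum, with gas-phase electronic energy. The passage costs a barrier of 2.2 kcal/mol. One initial conformer stands behind the barrier. The end lies at 0.1 kcal/mol against the start, which counts as level. The potential imitates ωB97M-V/def2-TZVPD.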